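You have one molecule on the left of this step and two on the right, and the place to start is with the groups that sit on the reacting atoms: `COC(OC)[CH2:2][CH2:4][N+:6](C)(C)[CH2-:1]>>C[N:6](C)[CH3:1].COC(OC)[CH:2]=[CH2:4]`. As drawn, from left to right, this step is an alpha',beta elimination of a free ammonium ylide over five centres, the ylide carbon taking the beta hydrogen, giving an alkene and a tertiary amine.

What sits at the nitrogen end of the reactant, `[CH2-:1][N+:6](C)(C)[CH2:4][CH2:2]C(OC)OC`? N6 carries the formal positive charge and two methyl groups, and right beside it C1, a methylene carbon, carries the formal negative charge. And at the other end of the chain? C4 is a methylene carbon bonded to N6, and its neighbour C2 carries H2 and a carbon with two methoxy groups.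

Now look at the right side, where neither molecule carries a formal charge. One molecule is `C[N:6](C)[CH3:1]`, the tertiary amine: C1 has become a methyl group on N6, with the former H2 among its three hydrogens. The other is `[CH2:4]=[CH:2]C(OC)OC`, the alkene: C4 is its terminal methylene carbon, and C2 bears the carbon with the two methoxy groups.

Which bond is new? H2-C1 forms. Which bonds are gone? H2-C2 breaks, and C4-N6 breaks, which cuts the amine away from the carbon chain. Between the two carbons left behind, C2-C4 rises to a double bond.

The level is B3LYP-D3(BJ)/def2-SVP in the gas phase, for geometries and harmonic frequencies too; the class is one in which one molecule becomes two; each reaction energy is the difference between the separate, relaxed molecules of the two sides: what the product side has, less what the reactant side has; 298.15 K, every species an ideal gas at 1 atm. For this step the calculation gives a reaction energy of -38.7 kcal/mol in electronic energy and of -53.2 kcal/mol in free energy: its correction is -14.5 kcal/mol. One molecule ends as two, so vibration has turned into free motion: the entropy term alone comes to -12.2 kcal/mol; beside the entropy term stands -2.3 kcal/mol of zero-point energy and thermal enthalpy. Class aside, over 8,144 computed steps in which one molecule becomes two, none larger than 24 non-hydrogen atoms, the middle one of the corrections is -15.1 kcal/mol; four in five stay between -17.1 kcal/mol and -13.3 kcal/mol; for a step whose class is not counted, that gives: electronic reaction energy less 15.1 kcal/mol, margin 2.0 kcal/mol. That margin comes from the steps counted, most of which lose a small molecule, and does not hold for every class: many steps that split a molecule take off about 18 kcal/mol. Among 34 counted steps of this class the median correction is -14.8 kcal/mol; -15.4 kcal/mol to -14.6 kcal/mol holds four in five; this step lies over that range. The reaction energy in free energy of a further step of this class is estimated by its electronic reaction energy less 14.8 kcal/mol, the margin being 0.6 kcal/mol (how far that range reaches from its median); both margins are on the correction between the two kinds of energy, neither on the level's own error. The coarser rule, worked on this step, gives -53.8 kcal/mol where the calculation has -53.2 kcal/mol: 0.6 kcal/mol apart, inside the coarser rule's margin of 2.0 kcal/mol. Worked with the class's median, -38.7 kcal/mol less 14.8 kcal/mol comes to -53.5 kcal/mol, 0.3 kcal/mol from the computed -53.2 kcal/mol, inside the class's margin of 0.6 kcal/mol; on this step the class's rule is the closer of the two; a step beyond the end of the class's range that lies nearer the median can still lie inside the class's margin, which is that range's longer side.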